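In `O[CH:2]=[O:5].C[C:4](O)([OH:7])[CH2:1]N>>C[C:4](O)=[O:7].N[CH2:1][CH:2](O)[OH:5]` you have to make C2-C1 and O5-H7 and break C1-C4 and H7-O7. Sorted by what happens to the bonds, this step stands with steps that start from two molecules, from a public data set, recomputed alike, in which likewise a carbon-carbon bond forms, a hydrogen-oxygen bond forms, a carbon-carbon bond breaks, a hydrogen-oxygen bond breaks, a carbon-oxygen single bond becomes a double bond and a carbon-oxygen double bond becomes a single bond. For the class it counts which bonds change and which of them share an atom, nothing else in the molecules; no member has more than 10 non-hydrogen atoms.

What are you looking at? One molecule is formic acid: C2 carries a hydrogen, a hydroxyl group and a double bond to O5. The other is a geminal diol. Its C4 carries a methyl group and two hydroxyl groups, one of them O7 with H7 on it, and its fourth bond goes to the methylene carbon C1, which bears an amino group. Nothing here carries a formal charge. And the two carbon-oxygen bonds at the reacting atoms? C4-O7 rises to a double bond, and C2-O5 drops to a single bond. Where do the reacting atoms stand at the saddle point? They form a ring of six atoms. And what is new in the products? C4 has become the carboxyl carbon of acetic acid, with O7 as its carbonyl oxygen. C2 now bears C1 and a new hydroxyl group made of O5 and the former H7, beside the hydroxyl group and the hydrogen it had from the start. The second product, with its aminomethyl group on C2, is a geminal diol again.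

On geometries from B3LYP-D3(BJ)/def2-SVP throughout: electronic energies in the gas phase, with barriers from the separated molecules. 74.2 kcal/mol at M06-2X/def2-TZVP, 76.4 kcal/mol at ωB97M-V/def2-TZVP: this step's barrier moves by +2.2 kcal/mol between the two. The class's own record, 119 steps computed alike: a median move of +1.4 kcal/mol, eight of ten from -0.2 kcal/mol to +2.2 kcal/mol: this step lies at the upper edge of that span. The class's median move, +1.4 kcal/mol, is smaller than the allowance, so it is the allowance that counts; for a next step computed alike expect the barrier at ωB97M-V/def2-TZVP within 1.6 kcal/mol of its barrier at M06-2X/def2-TZVP plus the class's median: in the class itself that held for eight of ten or more of the steps. With nothing added this step's barriers at M06-2X/def2-TZVP and at ωB97M-V/def2-TZVP lie 2.2 kcal/mol apart; once the median is added the distance is 0.8 kcal/mol (the sum: 75.6 kcal/mol): within the allowance. The 119 steps counted include this step.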